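I start from the drawing: `O=[N+]([O-])c1ccc(-c2cnc[c:3]([N:9]=[N+:6]=[N-:1])[n:4]2)cc1>>O=[N+]([O-])c1ccc(-c2cnc[c:3]3[n:9][n:6][n:1][n:4]23)cc1`. An azide chain sits on C3, running N9, N6, N1. N4 is the ring nitrogen next to C3. The other neighbour of N4 is the ring carbon that carries the nitrophenyl group. A second ring nitrogen sits across the six-membered ring from N4. One bond must form: N4-N1. No bond breaks. That closes a five-membered ring of C3, N9, N6, N1 and N4, fused to the six-membered ring. As drawn, from left to right, this step is an azide-tetrazole ring closure.

What should this cost? The forecaster pictured the lone pair of N4 adding to N1. It reasoned that the chain must bend out of its near-linear shape. It expected N4 to be a weak nucleophile. The nitrophenyl group should drain density from N4 and raise the barrier. The second ring nitrogen should push the same way. And the end point? The forecaster expected the new ring and its extra bond to favour the closed form. It expected the nitrophenyl group and the second ring nitrogen to hold that back. The closed form should end slightly below the open chain.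

I need numbers now. Unless the sentence names something else, read every energy as electronic energy at ωB97M-V/def2-TZVP on geometries from B3LYP-D3(BJ)/def2-SVP in the gas phase and every barrier as measured from the reactant at its lowest located minimum. For the climb itself, the calculation finds a 21.1 kcal/mol barrier at ωB97M-V/def2-TZVP//B3LYP-D3(BJ)/def2-SVP in the gas phase, in electronic energy, above the reactant at its lowest located minimum. On the height of that saddle point: the blind forecast of 25.0 kcal/mol for the barrier in electronic energy above the reactant at its lowest located minimum at ωB97M-V/def2-TZVP//B3LYP-D3(BJ)/def2-SVP in the gas phase lies 3.9 kcal/mol over the calculated value.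

That number is bare electronic energy. I move on one kind at a time. Zero-point energy is the vibrational energy a molecule keeps even at absolute zero. With that term I have a 20.6 kcal/mol barrier at ωB97M-V/def2-TZVP//B3LYP-D3(BJ)/def2-SVP in the gas phase, in electronic energy with zero-point energy, above the reactant at its lowest located minimum. Enthalpy comes next, and I write down a 19.9 kcal/mol barrier at ωB97M-V/def2-TZVP//B3LYP-D3(BJ)/def2-SVP in the gas phase, in enthalpy, above the reactant at its lowest located minimum. Free energy is the next stop. The harmonic treatment gives a 22.4 kcal/mol barrier at ωB97M-V/def2-TZVP//B3LYP-D3(BJ)/def2-SVP in the gas phase, in free energy (harmonic, 1 atm), above the reactant at its lowest located minimum. The low modes get their own treatment, and I note a 21.7 kcal/mol barrier at ωB97M-V/def2-TZVP//B3LYP-D3(BJ)/def2-SVP in the gas phase, in free energy (low modes after Grimme, 1 atm), above the reactant at its lowest located minimum. The standard state is the last thing to vary. The low-mode free energy comes to a 21.7 kcal/mol barrier at ωB97M-V/def2-TZVP//B3LYP-D3(BJ)/def2-SVP in the gas phase, in free energy (low modes after Grimme, 1 M), above the reactant at its lowest located minimum. The harmonic free energy comes to a 22.4 kcal/mol barrier at ωB97M-V/def2-TZVP//B3LYP-D3(BJ)/def2-SVP in the gas phase, in free energy (harmonic, 1 M), above the reactant at its lowest located minimum.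

Now the method. I keep the same structures and go through the functionals. Keeping the structures of the saddle point and of the minima on both sides as B3LYP-D3(BJ)/def2-SVP gave them, the barrier in electronic energy above the reactant at its lowest located minimum in the gas phase is 22.2 kcal/mol at B3LYP-D3(BJ)/def2-SVP, 19.7 kcal/mol at B3LYP/6-31G(d), 23.2 kcal/mol at M06-2X/6-311+G(d,p), 21.9 kcal/mol at ωB97X-D/6-311+G(d,p) and 21.1 kcal/mol at ωB97M-V/def2-TZVP. I check two of them against the geometry's own method. With B3LYP-D3(BJ)/def2-SVP as the reference, B3LYP/6-31G(d)//B3LYP-D3(BJ)/def2-SVP gives a barrier, counted from the reactant at its lowest located minimum, that is 2.5 kcal/mol lower, in electronic energy in the gas phase. With B3LYP-D3(BJ)/def2-SVP as the reference, ωB97X-D/6-311+G(d,p)//B3LYP-D3(BJ)/def2-SVP moves the barrier, counted from the reactant at its lowest located minimum, by no more than 0.3 kcal/mol, in electronic energy in the gas phase: the two values count as about the same.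

Where does the step lead? The closure has a reaction energy of -0.7 kcal/mol at ωB97M-V/def2-TZVP//B3LYP-D3(BJ)/def2-SVP in the gas phase, in electronic energy, between the minima at the two ends of the path. The two species show a reaction energy of -0.7 kcal/mol at ωB97M-V/def2-TZVP//B3LYP-D3(BJ)/def2-SVP in the gas phase, in electronic energy, between the reactant and the product, each at its lowest located minimum. The step also has a reaction energy of 5.3 kcal/mol at B3LYP-D3(BJ)/def2-SVP in the gas phase, in electronic energy, between the minima at the two ends of the path. The blind forecast of -2.0 kcal/mol for the reaction energy in electronic energy between the reactant and the product, each at its lowest located minimum at ωB97M-V/def2-TZVP//B3LYP-D3(BJ)/def2-SVP in the gas phase lies 1.3 kcal/mol under the calculated value and counts as a hit.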